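In `[H]/N=[CH:5]/[N:7](C)[C:3](O)=[O:9]>>[H]/N=[CH:5]/[O:9]/[C:3](O)=[N:7]/C` the bond to be made is C5-O9 and the bond to be broken is N7-C5. What changes in this step is this: a carbon-oxygen bond forms, a carbon-nitrogen bond breaks, a carbon-nitrogen single bond becomes a double bond and a carbon-oxygen double bond becomes a single bond; the class of this step holds steps that start from one molecule, taken from two public data sets and computed anew, that share one pattern of such changes with it. The class takes in which changing bonds share an atom and leaves out all else in a structure; in size the members go up to 10 non-hydrogen atoms. The reactant is one open-chain molecule, a carbamic acid whose nitrogen N7 carries three carbon groups: a methyl group, the carboxyl carbon C3 and the imine carbon C5. C3 bears a hydroxyl group and is doubly bonded to O9. C5 bears one hydrogen and a double bond to a second nitrogen, which carries a hydrogen of its own; together C5 and this nitrogen make up an iminomethyl group on N7. O9 lies three bonds from C5, along the chain through C3 and N7. At the saddle point the reacting atoms C5, N7, C3 and O9 form a ring of four atoms. Within the chain, N7-C3 rises to a double bond and C3-O9 drops to a single bond. The iminomethyl group thereby passes from N7 to O9. The product is again open-chain, with O9 as a bridge joined by single bonds to C5 and C3; C3 now carries O9, the hydroxyl group and N7, and N7 carries only the methyl group besides C3. Counted from the minimum at the reactant end of the path: electronic energies, gas phase, geometries from B3LYP-D3(BJ)/def2-SVP throughout. From M06-2X/def2-TZVP to ωB97M-V/def2-TZVP this step's barrier goes from 62.9 kcal/mol to 61.2 kcal/mol: by -1.7 kcal/mol. Of its class 122 steps are computed alike: for them that move has a median of -2.3 kcal/mol, and eight of ten lie between -3.6 kcal/mol and -1.6 kcal/mol: this step lies inside that span. For a next step computed alike expect the barrier at ωB97M-V/def2-TZVP within 1.3 kcal/mol of its barrier at M06-2X/def2-TZVP plus the class's median: of the steps counted, eight of ten or more bear that out. This step's own barriers, 62.9 kcal/mol at M06-2X/def2-TZVP and 61.2 kcal/mol at ωB97M-V/def2-TZVP, differ by 1.7 kcal/mol; adding the median gives 60.6 kcal/mol and leaves 0.6 kcal/mol: within the allowance. The 122 steps counted include this step.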